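The reactant of `O=[C:4]1[CH2:7][C@@:8](C2CCC2)(C(F)(F)F)[O:9]1>>O=[C:4]=[CH2:7].FC(F)(F)[C:8](C1CCC1)=[O:9]` contains a four-membered ring with one oxygen atom. Within that ring, C4 carries the carbonyl oxygen and is bonded to O9, C7 is a methylene group between C4 and C8, and C8 carries a cyclobutyl ring and a trifluoromethyl group and is bonded to O9. The bonds C7-C8 and O9-C4 break, C7-C4 rises to a double bond, and C8-O9 rises to a double bond. The step drawn here, read from left to right, is a [2+2] cycloreversion of a beta-lactone to a ketene and a carbonyl compound. How high is the saddle point of this step, and which number does the word barrier stand for once a kind of energy and a starting point are chosen? Energies are given in electronic energy at ωB97M-V/def2-TZVP//B3LYP-D3(BJ)/def2-SVP in the gas phase, unless something else is named, and a barrier is counted from the reactant at its lowest located minimum. The calculation gives a barrier of 59.4 kcal/mol in electronic energy above the reactant at its lowest located minimum at ωB97M-V/def2-TZVP//B3LYP-D3(BJ)/def2-SVP in the gas phase.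

The next kind of energy includes the zero-point vibrations. The step has a barrier of 56.4 kcal/mol in electronic energy with zero-point energy above the reactant at its lowest located minimum at ωB97M-V/def2-TZVP//B3LYP-D3(BJ)/def2-SVP in the gas phase. Going from electronic energy to electronic energy with zero-point energy at B3LYP-D3(BJ)/def2-SVP in the gas phase lowers the barrier, counted from the reactant at its lowest located minimum, by 3.0 kcal/mol. The enthalpy of activation is the enthalpy of the saddle point minus that of the reactant, with zero-point and thermal energy included in both. This step has a barrier of 56.9 kcal/mol in enthalpy above the reactant at its lowest located minimum at ωB97M-V/def2-TZVP//B3LYP-D3(BJ)/def2-SVP in the gas phase. Going from electronic energy to enthalpy at B3LYP-D3(BJ)/def2-SVP in the gas phase lowers the barrier, counted from the reactant at its lowest located minimum, by 2.5 kcal/mol. Free energy in the harmonic treatment is the next kind. Here the step has a barrier of 56.0 kcal/mol in free energy (harmonic, 1 atm) above the reactant at its lowest located minimum at ωB97M-V/def2-TZVP//B3LYP-D3(BJ)/def2-SVP in the gas phase. Going from electronic energy to free energy (harmonic, 1 atm) at B3LYP-D3(BJ)/def2-SVP in the gas phase lowers the barrier, counted from the reactant at its lowest located minimum, by 3.5 kcal/mol. The treatment of the low modes comes next. With it the step shows a barrier of 55.9 kcal/mol in free energy (low modes after Grimme, 1 atm) above the reactant at its lowest located minimum at ωB97M-V/def2-TZVP//B3LYP-D3(BJ)/def2-SVP in the gas phase. The standard state is the last kind of change. The step then shows a barrier of 56.0 kcal/mol in free energy (harmonic, 1 M) above the reactant at its lowest located minimum at ωB97M-V/def2-TZVP//B3LYP-D3(BJ)/def2-SVP in the gas phase and a barrier of 55.9 kcal/mol in free energy (low modes after Grimme, 1 M) above the reactant at its lowest located minimum at ωB97M-V/def2-TZVP//B3LYP-D3(BJ)/def2-SVP in the gas phase.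

From where is all of this counted? Each barrier so far starts at the reactant at its lowest located minimum. The path has a minimum of its own at its reactant end, and this is a second starting point. From that end the step shows a barrier of 59.4 kcal/mol in electronic energy above the minimum at the reactant end of the path at ωB97M-V/def2-TZVP//B3LYP-D3(BJ)/def2-SVP in the gas phase.

Where does the step lead? It ends with a reaction energy of 28.8 kcal/mol in electronic energy between the minima at the two ends of the path at B3LYP-D3(BJ)/def2-SVP in the gas phase. Beside it stands a reaction energy of 31.1 kcal/mol in electronic energy between the minima at the two ends of the path at ωB97M-V/def2-TZVP//B3LYP-D3(BJ)/def2-SVP in the gas phase.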